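Begin at the reactant end of the path, before any bond has started to change. The whole step, with labels on the reacting atoms, is `C/[N:4]=[C:9](\C1CCC1)[O:6][c:7]1ccccc1>>C[N:4]([C:9](C1CCC1)=[O:6])[c:7]1ccccc1`. What do you have on the left? The molecule `C/[N:4]=[C:9](/[O:6][c:7]1ccccc1)C1CCC1` is an imidate: C9 carries a double bond to N4, a single bond to O6 and a cyclobutyl group. And what sits on the two heteroatoms? N4 bears a methyl group, and O6 bears a phenyl group through C7, the ring carbon joined to it. The other five carbons of the phenyl ring carry hydrogens and nothing else. The cyclobutyl group is a saturated ring of four carbons. Now look to the right. The molecule `C[N:4]([C:9](=[O:6])C1CCC1)[c:7]1ccccc1` is a tertiary amide: N4 holds the methyl group, the phenyl group through C7, and C9, while C9 has a double bond to O6 and keeps its cyclobutyl group. As drawn, from left to right, this step is a Chapman rearrangement.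

So what has to happen between the two ends? Watch C7. On the left it is bonded to O6, and on the right it is bonded to N4. The C7-O6 bond breaks and the C7-N4 bond forms. That makes one bond formed and one bond broken, and the phenyl group ends up on nitrogen in place of oxygen. What about the atoms in between? O6 and C9 stay bonded, and so do C9 and N4, yet these two links change their character: C9-N4 drops to a single bond, and O6-C9 rises to a double bond. You can picture O6, C9 and N4 as a chain of three atoms: C7 starts at one end of that chain and finishes at the other. And the remaining groups? The methyl group stays on N4 and the cyclobutyl group stays on C9, from one end of the path to the other. Now you can ask the real question. How far have the bonds at C7 come at the saddle point, and where does this step stand among its like?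

How far a bond has come means the share that it has made of its change in Wiberg bond order between the path's two ends; energies are electronic, at B3LYP-D3(BJ)/def2-SVP, in the gas phase, counted from the minimum at the reactant end of the path. The barrier comes to 40.3 kcal/mol, the reaction energy to -19.5 kcal/mol. At the saddle point C7-N4 measures 1.83 Å (bond order 0.51) and C7-O6 measures 1.70 Å (bond order 0.57). 45%: so far, on the mean, the two forming and breaking bonds have come at the saddle point; over 111 steps of the class, computed alike, the median is 46%, and the middle eight tenths run from 45% to 47%: this step lies at the lower edge of that span, within a point of its end. Cut in two at their median reaction energy, -18.7 kcal/mol, these steps stand so: the more downhill half has its saddle points at a median of 46%, the other half at 46%: within a point of each other: in this class the two halves do not part; this step is of the more downhill half. Taken class by class, 116 classes computed alike: the classes' saddle points lie at a median of 27% in the third with the most downhill median reaction energies (-107.7 kcal/mol to -31.9 kcal/mol), 40% in the middle third, 51% in the third at the uphill end (-6.0 kcal/mol to +37.8 kcal/mol); this step's class, at -18.7 kcal/mol, belongs to the middle third; for related steps textbooks know this direction, the more downhill the earlier the saddle point, as the Hammond postulate. A next step of this step's class has one point to allow for around the class's median: eight of ten or more of its steps keep within that.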